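The forecaster reasoned that nothing in these two small molecules is set up for an easy reaction. The structures are simple enough to read. The whole change is `[H]/[N:6]=[CH:3]/C.[H]/N=[N:1]/[CH3:9]>>[H]/N=[N:1]\[NH:6][CH:3](C)[CH3:9]`, and partner A is `[H]/N=[N:1]/[CH3:9]`, which bears N1 and C9, and partner B is `[H]/[N:6]=[CH:3]/C`, which bears C3 and N6. As drawn, the methyl carbon C9 leaves N1 and ends up on C3, and N1 picks up N6 in the same step. N1-C9 breaks, C9-C3 forms, N1-N6 forms, and C3-N6 drops to a single bond. The four reacting atoms close a ring of four atoms at the transition state.

The forecaster pictured the methyl carbon caught between its old nitrogen and its new carbon, partly bonded to both. It reasoned that a saturated carbon has no lone pair and no double bond of its own to bridge with, so that such a transfer should be costly. It also thought that the small ring would give poor overlap between the breaking and the forming bonds. The spectator groups were expected to give no help. On the two new bonds, the forecaster argued that the lone pair on the imine nitrogen could feed into the growing nitrogen-nitrogen contact, so that this contact should be the tighter one and the carbon-carbon contact should still be long. On the position of the transition state, the forecaster reasoned that trading a double bond and a single bond for two single bonds should release energy and pull the saddle point toward the reactants, but that the migration of a heavy atom would keep it in the middle. Its committed guess was central.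

Now to the optimised saddle point, starting with the geometry. It is a proper one, with a single imaginary frequency of 631i cm-1. The methyl carbon starts from N1-C9 at 1.46 Å at the reactant end of the path, and the same bond then appears as N1-C9 at 2.18 Å at the transition state. The new carbon-carbon contact shows up as C9-C3 at 2.26 Å, on its way to C9-C3 at 1.54 Å at the product end of the path. For this distance, the blind forecast of 2.20 Å for C9-C3 at the transition state came out 0.06 Å too short, which counts as a hit. The nitrogen-nitrogen contact comes as N1-N6 at 1.95 Å, heading for N1-N6 at 1.34 Å at the product end of the path. The blind forecast of 1.95 Å for N1-N6 at the transition state came out exactly right, which counts as a hit.

How far has each bond come? A word on the bookkeeping: the bond orders are of Wiberg's kind, in the IAO basis and the charges are IAO charges, at B3LYP-D3(BJ)/def2-SVP. The calculation finds N1-C9 with a bond order of 0.45 at the transition state, and the imine bond appears as C3-N6 with a bond order of 1.45. Of the two new bonds, the bond order of C9-C3 at the transition state, 0.38, is smaller than that of N1-N6, 0.45. Counted as progress, N1-C9 has covered 57% of the way to its product bond order at the transition state, while C9-C3 has covered 38% of the way to its product bond order and N1-N6 has covered 37% of the way to its product bond order. In the calculation the path runs in one stage, and on average the three forming and breaking bonds stand at 44% of their change in bond order at the transition state. On where the saddle point lies along the way, the blind forecast that the transition state would be central holds: the transition state is central.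

What does it cost to get there? The convention comes before any figure: barriers are counted from the separated molecules; unless something else is named they are given in electronic energy, in the gas phase, at ωB97M-V/def2-TZVP//B3LYP-D3(BJ)/def2-SVP. Splitting the climb between the two molecules is instructive for anyone who thinks in terms of which reagent has to be bent out of shape. At the geometry level, the 68.6 kcal/mol of electronic energy to distort partner A, the 8.5 kcal/mol of electronic energy to distort partner B and the electronic interaction energy of -8.7 kcal/mol between them add up to the barrier of 68.4 kcal/mol in electronic energy above the separated molecules at B3LYP-D3(BJ)/def2-SVP in the gas phase. As for charge passed between the two molecules, the saddle point carries a net charge of 0.02 e on partner A at the transition state and a net charge of -0.02 e on partner B at the transition state.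

The same saddle point was then re-evaluated with two further functionals. One of them returns a 79.1 kcal/mol barrier in electronic energy above the separated molecules at M06-2X/def2-TZVP//B3LYP-D3(BJ)/def2-SVP in the gas phase. The reference method yields a 79.5 kcal/mol barrier in electronic energy above the separated molecules at ωB97M-V/def2-TZVP//B3LYP-D3(BJ)/def2-SVP in the gas phase. Set against that figure, the blind forecast of 50.0 kcal/mol for the barrier in electronic energy above the separated molecules at ωB97M-V/def2-TZVP//B3LYP-D3(BJ)/def2-SVP in the gas phase came out 29.5 kcal/mol too low.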